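The bonds to be made and broken carry their atom labels here: `CC(=O)c1ccc([C:4]2=[C:9](Cl)[CH2:8][O:1][C:5](=O)[CH2:7]2)cc1>>CC(=O)c1ccc([C:4]([C:9](Cl)=[CH2:8])=[CH2:7])cc1.O=[C:5]=[O:1]`. As drawn, from left to right, this step is a retro-hetero-Diels-Alder loss of carbon dioxide from a 3,6-dihydro-2-pyranone to a diene. Two bonds break, C7-C5 and C8-O1, and both lie in the ring of the reactant. That ring has six atoms: C4, C9, C8, O1, C5 and C7. C4 and C9 share the carbon-carbon double bond of the ring. C4 carries a phenyl ring with an acetyl group para to it, and C9 carries a chlorine atom. C8 and C7 are methylene carbons with two hydrogens each; C8 is bonded to the ring oxygen O1, and C7 to the carbonyl carbon C5. C5 holds O1 by a single bond and its second oxygen by a double bond, which makes up the ester group of the ring. No new bond joins atoms that were apart in the reactant; the remaining changes fall on bonds already there. C7-C4 rises to a double bond, and C9-C8 rises to a double bond. C4-C9 drops to a single bond. O1-C5 rises to a double bond. The four carbons C7, C4, C9 and C8 end as the open-chain diene, with methylene ends at C7 and C8; C5 with its two oxygens ends as carbon dioxide. Each barrier stands above the reactant at its lowest located minimum; every barrier here is an electronic energy at B3LYP-D3(BJ)/def2-SVP; a solvent model enters by single points alone, on the geometries optimised in the gas phase. This step's barrier is 43.0 kcal/mol in the gas phase and 41.8 kcal/mol in a conductor-like polarizable continuum model of toluene, a shift of -1.2 kcal/mol with the change of medium. In the class as counted, 493 steps, the shift of the barrier has -1.2 kcal/mol as its median and -2.2 kcal/mol to -0.4 kcal/mol as the span of eight in ten; this step, itself counted, lies within that span. As for a further step of this class, take 1.2 kcal/mol off the value in the gas phase, and the result estimates that step's barrier in the conductor-like model of toluene, in most cases within 1.0 kcal/mol (so far does the span reach from its median); the margin is on the shift alone, not on how true the continuum model is; at 1.0 kcal/mol the margin is over half of the median's 1.2 kcal/mol: the rule says which way the barrier shifts rather than how far. For the step at hand, 43.0 kcal/mol less 1.2 kcal/mol gives 41.8 kcal/mol, the very value computed in the conductor-like model of toluene, to the tenth; had nothing been taken off, 1.2 kcal/mol would lie between the two.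

How often such an estimate holds was counted on some computed cases of the class; for further cases it may hold less often.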